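The forecaster could see the drawn structures, the list of bonds that change, and the method to be used. It could not see a single energy, distance or bond order. The starting material is `C=[C:9]([C:2](=O)O)[C:4](=O)[N:1](C)C`, an alkene carbon C9 that carries both a carboxylic acid group at C2 and a dimethylamide group at C4. The products are `C[N:1](C)[C:2](=O)O` and `C=[C:9]=[C:4]=O`. Reading one side against the other, N1-C2 forms, C2-C9 breaks and N1-C4 breaks. The atoms N1, C2, C9 and C4 make up a ring of four atoms at the transition state.

The forecaster reasoned that a four-centre arrangement of this kind would be tight and electronically costly. It thought the amide nitrogen would be a poor nucleophile, since its lone pair was pictured as tied up with the neighbouring carbonyl group. It reasoned that the carboxyl carbon would be only a middling electrophile. The forecaster judged the cumulene fragment to be a costly thing to make, so the barrier was expected to sit above the energy of the products. It guessed a value at the bottom of its range, because the nitrogen lone pair was thought to lend some help and the carboxyl carbon was thought to be activated by its own oxygens. On geometry, the forecaster argued that the energy cost of the step should push the transition state toward the products, so the breaking bonds should be well stretched. It expected the carbon-carbon bond to be the longer of the two breaking bonds. The amide bond was expected to be stretched less, since the forecaster thought it started shorter and would keep some leftover conjugation.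

Now the geometry from the calculation. In the optimised starting structure there is a C2-C9 distance of 1.50 Å at the reactant end of the path, and the saddle point has a C2-C9 distance of 2.11 Å at the transition state. For this carbon-carbon distance, the forecast of 2.15 Å for C2-C9 is 0.04 Å longer than the calculated value and counts as a hit. The amide bond starts from an N1-C4 distance of 1.37 Å at the reactant end of the path, and at the saddle point the structure shows an N1-C4 distance of 1.66 Å at the transition state. The forecast of 1.90 Å for N1-C4 is 0.24 Å longer than the calculated value. The new bond to nitrogen stands at an N1-C2 distance of 1.55 Å, on its way to an N1-C2 distance of 1.36 Å at the product end of the path.

Distances are one view of the transition state, and bond orders are another; here the bond orders are of Wiberg's kind, in the IAO basis and the charges are IAO charges. By that count, N1-C2 has covered 65% of the way to its product bond order at the transition state, and C2-C9 has covered 66% of the way to its product bond order. For the amide bond, N1-C4 has covered 47% of the way to its product bond order. Over the set, on average the three forming and breaking bonds stand at 59% of their change in bond order. The same analysis returns a synchronicity of 0.90 at the transition state, and along the path the bonds change in one stage. As to where the saddle point lies on the path: the blind forecast that the transition state would be late does not hold: the saddle point is central.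

That leaves the height of the climb. A word on conventions: energies are given in electronic energy at B3LYP-D3(BJ)/def2-SVP in the gas phase, unless something else is named, and a barrier is counted from the minimum at the reactant end of the path. The products come out with a 39.5 kcal/mol reaction energy in electronic energy between the minima at the two ends of the path at B3LYP-D3(BJ)/def2-SVP in the gas phase. The calculation finds a 70.5 kcal/mol barrier in electronic energy above the minimum at the reactant end of the path at B3LYP-D3(BJ)/def2-SVP in the gas phase. Against that figure, the blind forecast of 52.0 kcal/mol for the barrier in electronic energy above the minimum at the reactant end of the path at B3LYP-D3(BJ)/def2-SVP in the gas phase lies 18.5 kcal/mol under the calculated value.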